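`CO[C:8](=O)[CH-:5]S(C)(=O)=O.CC/[CH:4]=[CH:6]/[CH:3]=[O:2]`

Notes to self on this step. C5 carries the formal negative charge and sits between two groups: the ester group, attached through C8, and a methylsulfonyl group. In the other partner, C4 bears an ethyl group and a double bond to C6, and C6 is bonded to the aldehyde carbon C3, with O2 on it.

The step as drawn: `CO[C:8](=O)[CH-:5]S(C)(=O)=O.CC/[CH:4]=[CH:6]/[CH:3]=[O:2]>>CC[C@H:4]([C@@H:5](S(C)(=O)=O)[C:8](=O)OC)/[CH:6]=[CH:3]/[O-:2]`.

The step drawn here, read from left to right, is a conjugate addition to an unsaturated carbonyl compound.

One new bond, C5-C4, forms. C4-C6 drops to a single bond, C6-C3 gains double-bond character, and C3-O2 drops to a single bond. The formal negative charge ends up on O2.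

What would one expect from the structures alone? The forecaster reasoned that the ester and sulfonyl groups stabilize the anion at C5 strongly. It judged the enolate on O2 a good sink for charge, but it reasoned that this sink would be only slightly better than the carbanion; that ranking is mistaken, as the doubly stabilized carbanion holds the charge better than a simple aldehyde enolate does. It thought the ethyl group on C4 would work a little against attack. The forecaster assumed the separated anion to be well solvated, and it expected small electrostatic gain. The forecaster concluded that the step should end only somewhat below its start.

For the climb, the forecaster reasoned that C5 must give up part of its delocalization on the way to the saddle point. It also expected C4 to pyramidalize. The forecaster pictured no cation at hand to help, and it expected these costs to fix the height above the separated molecules.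

So how high is the saddle point? What follows is electronic energy at ωB97M-V/def2-TZVP on geometries from B3LYP-D3(BJ)/ma-def2-SVP (with p functions on hydrogen) in a conductor-like polarizable continuum model of dimethyl sulfoxide wherever nothing else is named, with each barrier counted from the separated molecules; the geometries were optimised in that medium too. The calculation gives a barrier in electronic energy above the separated molecules at ωB97M-V/def2-TZVP//B3LYP-D3(BJ)/ma-def2-SVP (with p functions on hydrogen) in a conductor-like polarizable continuum model of dimethyl sulfoxide that comes to 7.5 kcal/mol. The blind forecast of 12.0 kcal/mol for the barrier in electronic energy above the separated molecules at ωB97M-V/def2-TZVP//B3LYP-D3(BJ)/ma-def2-SVP (with p functions on hydrogen) in a conductor-like polarizable continuum model of dimethyl sulfoxide was 4.5 kcal/mol too high.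

That count is one of two. The other zero is the complex of the two partners, the minimum at the reactant end of the path. From that minimum, the step has a barrier in electronic energy above the complex of the two partners at ωB97M-V/def2-TZVP//B3LYP-D3(BJ)/ma-def2-SVP (with p functions on hydrogen) in a conductor-like polarizable continuum model of dimethyl sulfoxide that comes to 12.4 kcal/mol.

The gap between the two zeros can also be read on the method that produced the geometries. Counted from the complex of the two partners the barrier in electronic energy at B3LYP-D3(BJ)/ma-def2-SVP (with p functions on hydrogen) in a conductor-like polarizable continuum model of dimethyl sulfoxide is 5.0 kcal/mol higher than counted from the separated molecules. One caution: in a basis of this size each partner borrows the other's basis functions once the two are close, which lowers the complex and the transition state by a few kcal/mol against the separated molecules (basis-set superposition).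

Next, the structures stay as they are and only the method behind the energy changes. Side by side, the barrier in electronic energy above the separated molecules in a conductor-like polarizable continuum model of dimethyl sulfoxide, always with the saddle point and the minima on both sides as optimised at B3LYP-D3(BJ)/ma-def2-SVP (with p functions on hydrogen), comes to 3.7 kcal/mol at B3LYP-D3(BJ)/ma-def2-SVP (with p functions on hydrogen), 5.7 kcal/mol at B3LYP-D3(BJ)/def2-TZVP, 7.8 kcal/mol at M06-2X/def2-TZVP and 7.5 kcal/mol at ωB97M-V/def2-TZVP.

Now, where does the step lead? The geometry method gives a -3.2 kcal/mol reaction energy in electronic energy between the minima at the two ends of the path at B3LYP-D3(BJ)/ma-def2-SVP (with p functions on hydrogen) in a conductor-like polarizable continuum model of dimethyl sulfoxide. The path closes with a -2.9 kcal/mol reaction energy in electronic energy between the minima at the two ends of the path at ωB97M-V/def2-TZVP//B3LYP-D3(BJ)/ma-def2-SVP (with p functions on hydrogen) in a conductor-like polarizable continuum model of dimethyl sulfoxide. The separate molecules give a -7.2 kcal/mol reaction energy in electronic energy between the separate, relaxed molecules of the two sides at ωB97M-V/def2-TZVP//B3LYP-D3(BJ)/ma-def2-SVP (with p functions on hydrogen) in a conductor-like polarizable continuum model of dimethyl sulfoxide. The blind forecast of -6.0 kcal/mol for the reaction energy in electronic energy between the separate, relaxed molecules of the two sides at ωB97M-V/def2-TZVP//B3LYP-D3(BJ)/ma-def2-SVP (with p functions on hydrogen) in a conductor-like polarizable continuum model of dimethyl sulfoxide was 1.2 kcal/mol too high, which counts as a hit.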